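`Fc1ccc([C:5]#[N+:4][O-:6])cc1.C[C:8]#[C:7]C>>C[c:8]1[c:5](-c2ccc(F)cc2)[n:4][o:6][c:7]1C`

`C=C[C:5]#[N+:4][O-:6].C[C:8]#[C:7]C>>C=C[c:5]1[n:4][o:6][c:7](C)[c:8]1C`

Read from left to right, both reactions drawn here are of one class: each is a 1,3-dipolar cycloaddition of a nitrile oxide to an alkyne.

One group changes, and that's it: the 4-fluorophenyl member has a benzene ring on C5, with fluorine para to the attachment point, while the vinyl member has a vinyl group on that same carbon. Everything else in the drawing is identical. Each nitrile oxide has the chain C5-N4-O6, with C5 triple-bonded to N4, a formal plus charge on N4 and a formal minus charge on O6. The partner in both is the same alkyne, with C7 and C8 joined by the triple bond and one methyl group on each. Two bonds form: C5-C8 and O6-C7. No bond breaks as drawn. C5-N4 and C8-C7, triple in the reactants, are drawn as ring bonds in the products. C5 is one of the atoms taking a new bond, so the changed group stands directly on a reacting atom; in the 4-fluorophenyl member the fluorine is further off, at the opposite end of the benzene ring. Neither the vinyl double bond nor the benzene ring takes part in any bond change as drawn. The products are isoxazoles, neutral five-membered rings running O6, N4, C5, C8, C7, with methyl groups on C7 and C8 and the changed group still on C5.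

Both levels use one set of geometries, optimised at B3LYP-D3(BJ)/def2-SVP; every barrier below is an electronic energy in the gas phase; the zero of both barriers is the separated molecules; which barrier is the lower is said only for gaps over 1.0 kcal/mol. At M06-2X/def2-TZVP the barrier is 20.5 kcal/mol for the 4-fluorophenyl member and 21.4 kcal/mol for the vinyl member; with 0.9 kcal/mol between the two, the barriers are too close to call. The 4-fluorophenyl member comes to a barrier of 16.8 kcal/mol at ωB97M-V/def2-TZVP, the vinyl member to one of 18.3 kcal/mol: the 4-fluorophenyl member has the lower barrier, by 1.5 kcal/mol. The change from M06-2X/def2-TZVP to ωB97M-V/def2-TZVP moves the 4-fluorophenyl member's barrier by -3.7 kcal/mol and the vinyl member's by -3.1 kcal/mol: the gap (the vinyl member's barrier less the 4-fluorophenyl member's) goes from +0.9 kcal/mol to +1.5 kcal/mol and so moves by 0.6 kcal/mol. With 343 pairs of 235 reactions of this class counted, a single barrier moves by a median of 3.1 kcal/mol, the gap of a pair by a median of 0.2 kcal/mol, signs left aside; eight of ten gaps stay within 0.5 kcal/mol; of the 170 pairs whose gap is called at M06-2X/def2-TZVP, the order at ωB97M-V/def2-TZVP is the same in 153, the reverse in none and too close to call in 17; this pair is among those counted. If a further pair of this class is in question, the gap at ωB97M-V/def2-TZVP is estimated as the gap at M06-2X/def2-TZVP, plus or minus 0.5 kcal/mol in eight cases of ten; a single barrier is another matter: its median move, 3.1 kcal/mol, is at least twice the gap's, 0.2 kcal/mol; none of these numbers says how accurate either level is. The gap of this pair moves by 0.6 kcal/mol, which lies beyond the 0.5 kcal/mol that covers eight cases of ten; too close to call at M06-2X/def2-TZVP, the pair's order is called at ωB97M-V/def2-TZVP: the 4-fluorophenyl member has the lower barrier.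

How often such an estimate holds was counted on some computed cases of the class; for further cases it may hold less often.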